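Which groups sit on the reacting atoms of `O=[N+]([O-])c1ccc([N:6]=[N+:4]=[N-:9])cc1.CO[C:8](C)=[CH2:1]>>CO[C@@:8]1(C)[N:9]=[N:4][N:6](c2ccc([N+](=O)[O-])cc2)[CH2:1]1`? N6, one end of the azide, carries an aryl ring with a nitro group at its para position. N4 stands in the middle, and N9 at the other end carries no group at all. C8 of the alkene bears a methoxy group and a methyl group, while C1 is a bare methylene end.

As drawn, from left to right, this step is a 1,3-dipolar cycloaddition of an azide to an alkene.

Two bonds form, N6-C1 and N9-C8, and a five-membered ring closes. C1-C8 and N6-N4 each drop to a single bond.

What should this pairing cost? The forecaster reasoned that the methoxy group pushes density onto C1 and that the nitro group makes the azide a good electron acceptor. That pairing should ease the climb. The forecaster judged the drawn orientation the less well matched one, since charge alone would join C1 to N9. It reasoned that the quaternary centre forming at C8 would add to the cost.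

And what should the finished ring be worth? The forecaster reasoned that turning one carbon-carbon pi bond and one nitrogen-nitrogen pi bond into two carbon-nitrogen single bonds would release a great deal of energy. It expected part of that gain to be offset by the azide's lost stabilisation and by the quaternary carbon.

How high is the barrier? The setting, unless another is named: electronic energy, ωB97M-V/def2-TZVP//B3LYP-D3(BJ)/def2-SVP, the gas phase, with a barrier measured from the separated molecules. The calculation arrives at a 26.3 kcal/mol barrier in electronic energy above the separated molecules at ωB97M-V/def2-TZVP//B3LYP-D3(BJ)/def2-SVP in the gas phase. The blind forecast of 18.0 kcal/mol for the barrier in electronic energy above the separated molecules at ωB97M-V/def2-TZVP//B3LYP-D3(BJ)/def2-SVP in the gas phase was 8.3 kcal/mol too low.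

Does that figure stay put when only the method changes? Level after level on the same structures (the saddle point and the minima on both sides, from B3LYP-D3(BJ)/def2-SVP), the barrier in electronic energy above the separated molecules in the gas phase reads 18.7 kcal/mol at B3LYP-D3(BJ)/def2-SVP, 23.6 kcal/mol at B3LYP/6-31G(d), 22.4 kcal/mol at B3LYP-D3(BJ)/def2-TZVP, 28.7 kcal/mol at M06-2X/def2-TZVP and 26.3 kcal/mol at ωB97M-V/def2-TZVP. Three of these can be set directly against the first. To begin, set against B3LYP-D3(BJ)/def2-SVP, B3LYP/6-31G(d)//B3LYP-D3(BJ)/def2-SVP raises the barrier, counted from the separated molecules, by 4.9 kcal/mol; both barriers are in electronic energy in the gas phase. Next, set against B3LYP-D3(BJ)/def2-SVP, B3LYP-D3(BJ)/def2-TZVP//B3LYP-D3(BJ)/def2-SVP raises the barrier, counted from the separated molecules, by 3.7 kcal/mol; both barriers are in electronic energy in the gas phase. Third, set against B3LYP-D3(BJ)/def2-SVP, M06-2X/def2-TZVP//B3LYP-D3(BJ)/def2-SVP raises the barrier, counted from the separated molecules, by 10.0 kcal/mol; both barriers are in electronic energy in the gas phase.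

Where does the step lead? The step has a -29.2 kcal/mol reaction energy in electronic energy between the separate, relaxed molecules of the two sides at ωB97M-V/def2-TZVP//B3LYP-D3(BJ)/def2-SVP in the gas phase. The blind forecast of -30.0 kcal/mol for the reaction energy in electronic energy between the separate, relaxed molecules of the two sides at ωB97M-V/def2-TZVP//B3LYP-D3(BJ)/def2-SVP in the gas phase was 0.8 kcal/mol too low, which counts as a hit. The path shows a -28.3 kcal/mol reaction energy in electronic energy between the minima at the two ends of the path at ωB97M-V/def2-TZVP//B3LYP-D3(BJ)/def2-SVP in the gas phase. It also shows a -22.7 kcal/mol reaction energy in electronic energy between the minima at the two ends of the path at B3LYP-D3(BJ)/def2-SVP in the gas phase.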